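On seeing `COC(=O)[c:9]1[n:5][n:1][n:2](-c2ccccc2Cl)[n:8]1>>COC(=O)[C:9]#[N+:8][N-:2]c1ccccc1Cl.[N:5]#[N:1]`, the forecaster thought that the five-membered ring would split into two fragments in a single motion. The step drawn here, read from left to right, is a loss of dinitrogen from a 2,5-disubstituted tetrazole to a nitrile imine. The ring as drawn holds C9, N5, N1, N2 and N8, with the ester group on C9 and the chlorophenyl group on N2. Two ring bonds break, C9-N5 and N2-N1, and they share no atom. N5 and N1 leave as dinitrogen, while C9, N8 and N2 remain as a three-atom chain that carries both substituents. C9 keeps its link to N8 and to the ester group, and N2 keeps its link to N8 and to the chlorophenyl group.

The forecaster reasoned that breaking up the ring would cost real energy even though dinitrogen leaves. The electronic barrier should therefore be high. The ester group on C9 should stabilise the building triple bond between C9 and N8, where the carbon end should take on nitrile-like character. The chlorophenyl group should spread the negative charge gathering on N2 as N2-N1 lengthens, and its chlorine should add a mild inductive pull. Both substituents should therefore lower the barrier somewhat relative to a bare tetrazole.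

The forecaster assumed that C9-N5 was the longer bond to begin with, and mistook it for the weaker one, though as a ring C-N bond it is stronger than N2-N1. Its cleavage should also create the strongly stabilising triple bond. C9-N5 should therefore be the more stretched bond at the transition state, and N2-N1 should be stretched too but stay the shorter of the two. The forecaster argued that the ring would give up its stabilisation before free dinitrogen repaid it. The transition state should therefore resemble the products more than the reactant. Both bonds should be elongated there, and the forecaster concluded that the transition state would be late.

Attention now turns to the calculation, and the height of the climb comes ahead of the geometry. Energies are given in electronic energy at ωB97M-V/def2-TZVP//B3LYP-D3(BJ)/def2-SVP in the gas phase, unless something else is named, and a barrier is counted from the minimum at the reactant end of the path. For the climb to the saddle point, the barrier in electronic energy above the minimum at the reactant end of the path in the gas phase, always with the saddle point and the minima on both sides as optimised at B3LYP-D3(BJ)/def2-SVP, comes to 32.3 kcal/mol at B3LYP-D3(BJ)/def2-SVP, 43.4 kcal/mol at M06-2X/6-31G(d), 39.5 kcal/mol at PBE0-D3(BJ)/def2-TZVP, 42.1 kcal/mol at ωB97X-D/def2-TZVP and 42.9 kcal/mol at ωB97M-V/def2-TZVP. The blind forecast of 36.0 kcal/mol for the barrier in electronic energy above the minimum at the reactant end of the path at ωB97M-V/def2-TZVP//B3LYP-D3(BJ)/def2-SVP in the gas phase was 6.9 kcal/mol too low. The energy balance of the whole step is a reaction energy in electronic energy between the minima at the two ends of the path at ωB97M-V/def2-TZVP//B3LYP-D3(BJ)/def2-SVP in the gas phase that comes to 17.4 kcal/mol.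

The geometry comes next, one breaking bond at a time, beginning on the side of the ester group. The optimised path has a C9-N5 distance of 1.36 Å at the reactant end of the path and a C9-N5 distance of 1.77 Å at the transition state. The forecast of 2.15 Å for C9-N5 was 0.38 Å too long. On the side of the chlorophenyl group, the path has an N2-N1 distance of 1.34 Å at the reactant end of the path and an N2-N1 distance of 2.35 Å at the transition state. The forecast of 1.85 Å for N2-N1 was 0.50 Å too short.

How far the bonds have come needs a scale of its own. The bond orders are of Wiberg's kind, in the IAO basis and the charges are IAO charges, at B3LYP-D3(BJ)/def2-SVP. The departing pair of nitrogen atoms is the place to begin. The atom N1 shows a charge of -0.10 e on N1 at the reactant end of the path and a charge of -0.01 e on N1 at the transition state. Its neighbour N5 shows a charge of -0.17 e on N5 at the reactant end of the path and a charge of 0.02 e on N5 at the transition state. The breaking bonds come next. The bond order of C9-N5 at the transition state, 0.51, is larger than that of N2-N1, 0.21. Within the two fragments, the saddle point shows a bond order of 1.78 for C9-N8 at the transition state and a bond order of 2.62 for N1-N5. C9-N5 stands at 61% of its change in bond order, and N2-N1 stands at 83% of its change in bond order. The two breaking bonds have made 72% of their change in bond order on average, alongside a synchronicity of 0.85 at the transition state. Along the path C9-N5 lags behind N2-N1, and the path runs in two stages through a single transition state, with no minimum between them. The blind forecast that the transition state would be late holds: this is a late transition state.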